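The first thing the forecaster thought of was the pair of methyl groups on one end of a double bond. The whole step as drawn is `C[C:5](C)=[CH2:6].CC(C)[C:4](=[O:7])[O:8][OH:1]>>C[C:5]1(C)[CH2:6][O:1]1.CC(C)[C:4]([OH:7])=[O:8]`. The step drawn here, read from left to right, is an epoxidation of an alkene by a peracid (the Prilezhaev reaction). Partner A is `[CH2:6]=[C:5](C)C`, which bears C5 and C6, and partner B is `CC(C)[C:4](=[O:7])[O:8][OH:1]`, which bears O1, C4, O7, O8 and H1. C5 carries both methyl groups and C6 is a bare methylene end. O1 is the outer oxygen of the peroxy group and holds H1, O8 links it to C4, and O7 is the carbonyl oxygen on C4. On the product side O1 closes a three-membered ring with C5 and C6, the former H1 sits on O7, C5-C6 and C4-O7 have dropped from double to single bonds, and O8 is double-bonded to C4. C6-O1, C5-O1 and H1-O7 form, and O1-H1 and O1-O8 break.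

The forecaster reasoned that the two methyl groups would raise the energy of the pi orbital of partner A and would steady positive charge at C5. It expected a reasonably fast step from that. It also expected O1 to stay nearer to C6 than to C5. The forecaster argued that C6 would be the less substituted end and would carry less charge. The forecaster expected O1-O8 to stretch a good deal while the two new carbon-oxygen bonds stayed long and the proton had only partly moved. The forecaster concluded that a strongly exothermic step would have an early transition state.

Now to the calculation, and to the saddle point itself. It has a single imaginary frequency of 417i cm-1, and the path runs in one stage. The methylene end of the new ring comes first. The optimised structure has C6-O1 at 2.04 Å at the transition state. The forecast of 2.02 Å for C6-O1 was 0.02 Å too short, which counts as a hit. At the other carbon of the ring, C5-O1 at the transition state, 2.14 Å, is longer than C6-O1, 2.04 Å. For comparison, the finished ring has C6-O1 at 1.43 Å at the product end of the path and C5-O1 at 1.45 Å.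

The peroxide link is the bond to watch on the other side of O1. The computed path shows O1-O8 at 1.43 Å at the reactant end of the path and O1-O8 at 1.85 Å at the transition state. The forecast of 1.87 Å for O1-O8 was 0.02 Å too long, which counts as a hit. H1 stands between two oxygens at the saddle point. H1-O7 at the transition state, 1.62 Å, is longer than O1-H1, 1.01 Å.

What moves as the molecules cross the saddle point? C6-O1 makes up 38% of the stretching of the several forming and breaking bonds in the imaginary mode, O1-O8 makes up 32% of the stretching of the several forming and breaking bonds in the imaginary mode and O1-H1 makes up 0% of the stretching of the several forming and breaking bonds in the imaginary mode.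

How far has each bond come? For that question, bond orders are Wiberg bond orders in the IAO basis and charges are IAO charges, at B3LYP-D3(BJ)/def2-SVP. O1-O8 has made 48% of its change in bond order at the transition state, and C6-O1 has made 36% of its change in bond order. C5-O1 has made 27% of its change in bond order, H1-O7 has made 15% of its change in bond order and O1-H1 has made 10% of its change in bond order. On average the several forming and breaking bonds stand at 27% of their change in bond order. The blind forecast that the transition state would be early holds: this is an early transition state. Along the path H1-O7 and O1-H1 change together, and along the path O1-O8 changes before O1-H1.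

On the electrons, partner A has given up 0.35 e of charge at the transition state, and partner B has taken up 0.35 e of charge at the transition state. Inside partner B the calculation has O8 with a charge of -0.16 e at the reactant end of the path and O8 with a charge of -0.34 e at the transition state.

Now the cost of getting there. Unless something else is named, barriers are counted from the complex of the two partners and given in free energy (harmonic, 1 M), in the gas phase, at ωB97X-D/def2-TZVP//B3LYP-D3(BJ)/def2-SVP. Each partner has to change shape on the way up. The electronic distortion energy of partner A at B3LYP-D3(BJ)/def2-SVP in the gas phase, 1.3 kcal/mol, is smaller than that of partner B, 26.8 kcal/mol.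

For the climb itself, on the geometries optimised at B3LYP-D3(BJ)/def2-SVP, the saddle point's and those of the minima on both sides, the barrier in free energy (harmonic, 1 M) above the complex of the two partners in the gas phase comes to 18.4 kcal/mol at B3LYP-D3(BJ)/def2-SVP, 30.2 kcal/mol at M06-2X/6-311+G(d,p), 31.6 kcal/mol at M06-2X/def2-TZVP, 27.5 kcal/mol at ωB97M-V/def2-TZVP and 26.8 kcal/mol at ωB97X-D/def2-TZVP. The blind forecast of 17.5 kcal/mol for the barrier in free energy (harmonic, 1 M) above the complex of the two partners at ωB97X-D/def2-TZVP//B3LYP-D3(BJ)/def2-SVP in the gas phase was 9.3 kcal/mol too low.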